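`CO[C:8](C)=[C:3]=O.FC[CH:2]=[O:5]`

A methoxy group and a methyl group sit on C8 of the ketene `CO[C:8](C)=[C:3]=O`; C8 is doubly bonded to C3, which also carries a doubly bonded terminal oxygen. A hydrogen and a fluoromethyl group sit on C2 of the aldehyde `FC[CH:2]=[O:5]`, placing fluorine on the carbon next to C2, and C2 is doubly bonded to O5. The right side holds a single molecule, `CO[C@:8]1(C)[C:3](=O)[O:5][C@@H:2]1CF`. As drawn, from left to right, this step is a [2+2] cycloaddition of a ketene with a carbonyl compound to a beta-lactone. Two bonds are new on the product side: C8-C2 forms between the substituted ketene carbon and the aldehyde carbon, and C3-O5 forms between the central ketene carbon and the aldehyde oxygen. C8-C3 drops to a single bond, and C2-O5 drops to a single bond. Each reactant contributes two adjacent atoms to the four-membered ring: C8 and C3 from the ketene, C2 and O5 from the aldehyde. C3 is the carbonyl carbon of this cyclic ester, and O5 is its ring oxygen. C8 and C2 each bear four different substituents in the product, which is drawn with a defined configuration at both centres. Reaction energies are differences between the separate, relaxed molecules of the two sides; one set of geometries, optimised at B3LYP-D3(BJ)/def2-SVP, serves both levels; all energies are electronic energies in the gas phase. The reaction energy of this step is -38.8 kcal/mol at B3LYP/def2-SVP, -44.4 kcal/mol at B3LYP-D3(BJ)/def2-SVP; the shift is -5.6 kcal/mol. Within the class, over 383 counted steps, the median shift is -5.6 kcal/mol, with eight of ten between -7.2 kcal/mol and -4.3 kcal/mol; among those counted, this step lies inside that span. On a further step of the class, its reaction energy at B3LYP/def2-SVP less 5.6 kcal/mol stands for the one at B3LYP-D3(BJ)/def2-SVP, allowing 1.6 kcal/mol, that span's farthest reach from its median; it is the shift's spread that the margin measures: how near either level comes to the true value is another matter. On this step -38.8 kcal/mol less 5.6 kcal/mol gives -44.4 kcal/mol, which is the value computed at B3LYP-D3(BJ)/def2-SVP to the tenth.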